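A: Take `[CH2:8]=[CH:5][O:6][C@H:7]([CH:1]=[CH2:9])c1ccoc1` and `[CH2:8]=[CH:5][O:6][C@@H:7]([CH:1]=[CH2:9])c1ccncc1`. In both, C7 carries O6, the alkene carbon C1 and an aromatic ring, and O6 carries the vinyl unit of C5 and C8. The ring on C7 is the one change. The 3-furyl member has a five-membered ring there, the 4-pyridyl member a six-membered ring.

B: Which bonds are at stake?

A: C8-C9 forms and O6-C7 breaks in the same step. C5-O6 and C7-C1 each rise to a double bond, while C8-C5 and C1-C9 each drop to a single bond. The reacting atoms form a ring of six atoms, in a chair, at the transition state. The varied ring sits directly on C7, the carbon at which O6-C7 breaks.

B: What would one expect from the structures alone?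

A: The forecaster reasoned that C7 would take on partial positive character as O6-C7 stretched, while the oxygen side would turn partly negative. It reasoned that both rings would gain conjugation with the new alkene, and that this part should largely cancel. A ring pushing density toward C7 should stabilise such a polarised transition state. The 3-furyl group was expected to act as a donor toward C7; the 4-pyridyl group was expected to pull density away from it. The forecaster expected the 3-furyl member to have the lower barrier, and it guessed a figure for the gap.

B: Unless something else is named, an energy here is an electronic energy at ωB97M-V/def2-TZVP on geometries from B3LYP-D3(BJ)/def2-SVP in the gas phase, and a barrier is counted from the reactant at its lowest located minimum. On the direction, the blind forecast that the 3-furyl member would have the lower barrier holds: the barrier in electronic energy above the reactant at its lowest located minimum at ωB97M-V/def2-TZVP//B3LYP-D3(BJ)/def2-SVP in the gas phase for the 3-furyl member, 29.4 kcal/mol, is lower than that for the 4-pyridyl member, 30.8 kcal/mol. The size of the gap: the blind forecast of 2.0 kcal/mol for the gap by which the 3-furyl member would lie below the other, both barriers taken in electronic energy above the reactant at its lowest located minimum at ωB97M-V/def2-TZVP//B3LYP-D3(BJ)/def2-SVP in the gas phase, came out 0.6 kcal/mol too large, which counts as a hit.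

A: For the pair, the barrier in electronic energy above the reactant at its lowest located minimum at ωB97M-V/def2-TZVP//B3LYP-D3(BJ)/def2-SVP in the gas phase of the 3-furyl member lies 1.4 kcal/mol below that of the 4-pyridyl member.

B: Now the transition states. By bond order is meant the Wiberg bond order in the IAO basis, by charge the IAO charge, at B3LYP-D3(BJ)/def2-SVP. O6-C7 breaks at the carbon that bears the ring. How far has it come beside C8-C9 in the 3-furyl member?

A: At the transition state of the 3-furyl member, C8-C9 is less advanced than O6-C7.

B: And with the nitrogen ring on C7?

A: At the transition state of the 4-pyridyl member, C8-C9 is less advanced than O6-C7.

B: What of the position on the path, and the charges on the reacting atoms?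

A: The transition state is central in both members. Bond by bond and atom by atom, the two members are about the same in the share of its change in bond order that C8-C9 has made, the share of its change in bond order that O6-C7 has made, the charge on C8, the charge on O6, the charge on C7 and the charge on C9, all at the transition state.

B: Where does each step end?

A: At an aldehyde, `O=CCC/C=C/c1ccoc1` in one case and `O=CCC/C=C/c1ccncc1` in the other. For these two ends, the reaction energy in electronic energy between the separate, relaxed molecules of the two sides at ωB97M-V/def2-TZVP//B3LYP-D3(BJ)/def2-SVP in the gas phase for the 4-pyridyl member, -19.8 kcal/mol, is higher than that for the 3-furyl member, -21.1 kcal/mol.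

B: And with the method that made the geometries?

A: The barrier in electronic energy above the reactant at its lowest located minimum at B3LYP-D3(BJ)/def2-SVP in the gas phase for the 4-pyridyl member, 24.9 kcal/mol, is higher than that for the 3-furyl member, 22.7 kcal/mol.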